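Student: How much does the barrier of this ring closure depend on the level of theory?

Tutor: Let us start with the drawn step and see what sits on the reacting atoms: `c1ccc([C:3]#[N+:2][S-:5])cc1.c1coc(C[C:8]#[CH:4])n1>>c1ccc(-[c:3]2[n:2][s:5][c:8](Cc3ncco3)[cH:4]2)cc1`. On the left, C3 carries the phenyl ring and is triple-bonded to N2. N2 in turn carries S5, and the formal charges are positive on N2 and negative on S5. In the second molecule, C4 is the end of the alkyne and carries a hydrogen. C8 is the other alkyne carbon, and it carries a methylene group that leads on to a five-membered ring with one oxygen and one nitrogen. Two bonds form, C3-C4 and S5-C8. The product therefore holds a new five-membered ring made of S5, N2, C3, C4 and C8, with the phenyl ring still on C3 and the methylene group still on C8. The step drawn here, read from left to right, is a 1,3-dipolar cycloaddition of a nitrile sulfide to an alkyne.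

Now to your question. A barrier always belongs to some level, so I will answer level by level. The saddle point and the minima on both sides were optimised at B3LYP-D3(BJ)/def2-SVP, in gas phase. Every other level is a single point on those structures, and nothing in the structures changes from one level to the next. What does each new level do to the barrier? And how high does the barrier then stand at each of them?

What follows is electronic energy at B3LYP-D3(BJ)/def2-SVP in the gas phase, with each barrier counted from the separated molecules, wherever nothing else is named.

Take the shifts one at a time. For the level that keeps the basis set of the optimisation, from B3LYP-D3(BJ)/def2-SVP to PBE0-D3(BJ)/def2-SVP//B3LYP-D3(BJ)/def2-SVP the barrier, counted from the separated molecules, moves by 0.4 kcal/mol: the two values count as about the same; both barriers are in electronic energy in the gas phase. Two levels then use one method with two different basis sets. For the first of them, from B3LYP-D3(BJ)/def2-SVP to M06-2X/6-31G(d)//B3LYP-D3(BJ)/def2-SVP the barrier, counted from the separated molecules, rises by 4.0 kcal/mol; both barriers are in electronic energy in the gas phase. For the second, from B3LYP-D3(BJ)/def2-SVP to M06-2X/6-311+G(d,p)//B3LYP-D3(BJ)/def2-SVP the barrier, counted from the separated molecules, rises by 5.0 kcal/mol; both barriers are in electronic energy in the gas phase. For the remaining level, from B3LYP-D3(BJ)/def2-SVP to ωB97M-V/def2-TZVP//B3LYP-D3(BJ)/def2-SVP the barrier, counted from the separated molecules, rises by 4.0 kcal/mol; both barriers are in electronic energy in the gas phase.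

Now the barriers themselves, in the same order, beginning from the level of the optimisation. The calculation starts from a barrier of 6.7 kcal/mol in electronic energy above the separated molecules at B3LYP-D3(BJ)/def2-SVP in the gas phase. Next comes a barrier of 6.3 kcal/mol in electronic energy above the separated molecules at PBE0-D3(BJ)/def2-SVP//B3LYP-D3(BJ)/def2-SVP in the gas phase. The two basis sets of the shared method give a barrier of 10.7 kcal/mol in electronic energy above the separated molecules at M06-2X/6-31G(d)//B3LYP-D3(BJ)/def2-SVP in the gas phase, and then a barrier of 11.7 kcal/mol in electronic energy above the separated molecules at M06-2X/6-311+G(d,p)//B3LYP-D3(BJ)/def2-SVP in the gas phase. The remaining level gives a barrier of 10.7 kcal/mol in electronic energy above the separated molecules at ωB97M-V/def2-TZVP//B3LYP-D3(BJ)/def2-SVP in the gas phase.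

What about the other end of the step, the product set against the two starting molecules? The level of the optimisation has a -81.4 kcal/mol reaction energy in electronic energy between the separate, relaxed molecules of the two sides at B3LYP-D3(BJ)/def2-SVP in the gas phase. Next in the sequence stands a -91.8 kcal/mol reaction energy in electronic energy between the separate, relaxed molecules of the two sides at PBE0-D3(BJ)/def2-SVP//B3LYP-D3(BJ)/def2-SVP in the gas phase. The shared method gives a -82.9 kcal/mol reaction energy in electronic energy between the separate, relaxed molecules of the two sides at M06-2X/6-31G(d)//B3LYP-D3(BJ)/def2-SVP in the gas phase, and then a -79.1 kcal/mol reaction energy in electronic energy between the separate, relaxed molecules of the two sides at M06-2X/6-311+G(d,p)//B3LYP-D3(BJ)/def2-SVP in the gas phase. The sequence closes with a -87.1 kcal/mol reaction energy in electronic energy between the separate, relaxed molecules of the two sides at ωB97M-V/def2-TZVP//B3LYP-D3(BJ)/def2-SVP in the gas phase.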